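In `C[C:2](C)([N:8]=O)[CH3:6]` the tertiary carbon C2 carries two methyl groups, N8 of the nitroso group and the carbon C6, and H6 is one of the hydrogens on C6. The reaction as drawn is `C[C:2](C)([N:8]=O)[CH3:6]>>C[CH:2](C)[CH2:6][N:8]=O`. In `C[CH:2](C)[CH2:6][N:8]=O` the two methyl groups are still on C2, which now bears the former H6, while N8 sits on C6. So H6 and N8 swap places between C2 and C6. C2-N8 and C6-H6 break, C6-N8 and C2-H6 form, and the reacting atoms make a ring of four atoms at the transition state.

From these structures the forecaster reasoned that C2-N8, at a tertiary carbon, would be a weak bond. It reasoned that N8 could bridge both carbons with its lone pair. H6 was thought to bridge poorly, with only one valence orbital to offer. The forecaster concluded that C2-N8 would change before C6-H6. It pictured one transition state with a path running in two stages, nitrogen moving ahead of hydrogen. The forecaster judged the reaction roughly thermoneutral, and it expected a central transition state. It also reasoned that two sigma bonds loosening at once, with poor overlap for the hydrogen, would make the crossing expensive.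

For the path itself, barriers are counted from the minimum at the reactant end of the path; unless something else is named they are given in electronic energy, in the gas phase, at B3LYP-D3(BJ)/def2-SVP. Here bond orders are Wiberg bond orders in the IAO basis.

Where do H6 and N8 stand part of the way along the path? 28% into the stretch of the path in which the bonds change, the electronic energy at B3LYP-D3(BJ)/def2-SVP in the gas phase stands at 39.5 kcal/mol above the minimum at the reactant end of the path; C2-H6 is 1.91 Å long (bond order 0.01), C6-N8 is 2.11 Å long (0.08), C6-H6 is 1.12 Å long (0.91), C2-N8 is 1.94 Å long (0.69).

Where does the transition state lie? The transition state comes at 57% of the stretch of the path in which the bonds change. The blind forecast that the transition state would be central holds: judged by how far the bond changes have come at the transition state, 51% on average (under 40% early, over 60% late), the transition state is central; the per cent of the stretch says where it lies on the way, which is another measure.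

How high is the transition state? The calculation gives a barrier of 92.8 kcal/mol in electronic energy above the minimum at the reactant end of the path at ωB97M-V/def2-TZVP//B3LYP-D3(BJ)/def2-SVP in the gas phase. The path itself has a barrier of 85.4 kcal/mol in electronic energy above the minimum at the reactant end of the path at B3LYP-D3(BJ)/def2-SVP in the gas phase. The blind forecast of 66.0 kcal/mol for the barrier in electronic energy above the minimum at the reactant end of the path at B3LYP-D3(BJ)/def2-SVP in the gas phase came out 19.4 kcal/mol too low.

In what sequence do the bonds change? C2-N8 is half changed at 55% of the stretch of the path in which the bonds change; C6-H6 is half changed at 55% of that stretch. Of the two bonds that form, C6-N8 is half changed at 57% of that stretch; C2-H6 is half changed at 59% of that stretch. At the saddle point itself, C6-H6 and C2-N8 are about equally far along at the transition state. The blind forecast that C2-N8 would change before C6-H6 along the path stays open: the calculation does not settle it. The forecast that the path would run in two stages does not hold: along the path the bonds change in one stage.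

What has become of C6-H6 and C2-N8 beyond the saddle point? 97% into the stretch of the path in which the bonds change, the electronic energy at B3LYP-D3(BJ)/def2-SVP in the gas phase stands at 34.5 kcal/mol above the minimum at the reactant end of the path; C2-H6 is 1.11 Å long (bond order 0.90), C6-N8 is 1.75 Å long (0.86), C6-H6 is 2.01 Å long (0.00), C2-N8 is 2.24 Å long (0.05).

The point at 97% of that stretch is not the path's end: its energy stands 30.1 kcal/mol above the minimum at the product end of the path. The step carries a reaction energy of 4.4 kcal/mol in electronic energy between the minima at the two ends of the path at B3LYP-D3(BJ)/def2-SVP in the gas phase. At this level the step is more uphill than the forecaster's guess of roughly thermoneutral.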